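`O=C1CC[N+:5](=[CH2:9])[N-:2]1.FC(F)(F)c1ccc([C:3]#[CH:6])cc1>>O=C1CC[N:5]2[CH2:9][C:3](c3ccc(C(F)(F)F)cc3)=[CH:6][N:2]12`

`O=C1CC[N+:5](=[CH2:9])[N-:2]1.CC(C)(C)[C:3]#[CH:6]>>CC(C)(C)[C:3]1=[CH:6][N:2]2C(=O)CC[N:5]2[CH2:9]1`

The pair shown is made of two reactions of a single class: each time, from left to right as drawn, a 1,3-dipolar cycloaddition of an azomethine imine to an alkyne.

The two members differ at one place, the group on C3. In the 4-(trifluoromethyl)phenyl member that group is a benzene ring with a trifluoromethyl group para to C3; in the tert-butyl member it is a tert-butyl group, joined through its quaternary carbon. The left-hand side of each reaction holds two molecules. The azomethine imine, common to both members, is a five-membered ring containing a carbonyl group and two adjacent nitrogen atoms. Its N5 bears the positive formal charge and a double bond to the methylene carbon C9; N2, bonded to the carbonyl carbon, bears the negative formal charge. The second molecule is a terminal alkyne with the triple bond C3-C6, in which C6 carries a hydrogen atom and C3 carries the group that differs. The right-hand side of each reaction holds one neutral molecule, made of two five-membered rings that share a nitrogen-nitrogen bond. Two bonds are new there: C9-C3 and N2-C6. C9-N5 drops to a single bond, and C3-C6 is drawn as a double bond. The formal charges on N5 and N2 are gone. On both sides the group that differs stands directly on C3, an atom whose bonds change: on the left an alkyne carbon, on the right a ring carbon bonded to C9 and doubly bonded to C6.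

A reaction energy is, for both members, the difference between the separate, relaxed molecules of the two sides, left-hand side subtracted from right-hand side; gas phase and electronic energy are common to the four reaction energies; a difference of 1.0 kcal/mol or less is too close to call; above that, the lower reaction energy is the more negative or less positive one; reactants and products keep the structures optimised at B3LYP-D3(BJ)/def2-SVP, at whichever level their energy is computed.

At B3LYP-D3(BJ)/def2-SVP, -62.8 kcal/mol is computed as the reaction energy of the 4-(trifluoromethyl)phenyl member, -60.3 kcal/mol as that of the tert-butyl member: a difference of 2.5 kcal/mol, and the 4-(trifluoromethyl)phenyl member lies lower.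

The reaction energies at B3LYP-D3(BJ)/def2-TZVP are -53.4 kcal/mol (the 4-(trifluoromethyl)phenyl member) and -50.6 kcal/mol (the tert-butyl member); the two differ by 2.8 kcal/mol, with the 4-(trifluoromethyl)phenyl member the lower.

On paper, the tert-butyl member's reaction forwards and the 4-(trifluoromethyl)phenyl member's backwards add up to an exchange, whose energy is the tert-butyl member's reaction energy less the 4-(trifluoromethyl)phenyl member's.

From B3LYP-D3(BJ)/def2-SVP to B3LYP-D3(BJ)/def2-TZVP, +9.4 kcal/mol is the shift of the 4-(trifluoromethyl)phenyl member's reaction energy and +9.7 kcal/mol that of the tert-butyl member's; the difference reads +2.5 kcal/mol at B3LYP-D3(BJ)/def2-SVP and +2.8 kcal/mol at B3LYP-D3(BJ)/def2-TZVP and so changes by 0.3 kcal/mol.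

In this class, where 263 pairs of 257 reactions are counted, the median sizes are 9.1 kcal/mol for the shift of a reaction energy and 0.4 kcal/mol for the change of a difference; in eight pairs out of ten the change stays at 0.8 kcal/mol or less; 197 pairs can be ranked at B3LYP-D3(BJ)/def2-SVP, and at B3LYP-D3(BJ)/def2-TZVP the ranking is unchanged in 189, reversed in none and lost, as too close, in 8; this pair was itself counted for the class.

In the case of one more pair from this class, take the difference at B3LYP-D3(BJ)/def2-TZVP to be its value at B3LYP-D3(BJ)/def2-SVP: within 0.8 kcal/mol of that value eight times out of ten; the lower member stays the lower in 189 of 197 pairs that can be ranked; one reaction energy alone shifts by 9.1 kcal/mol in the median, at least double the 0.4 kcal/mol of a difference; what is measured is the change of level, not the error of either level.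

In this pair the difference changes by 0.3 kcal/mol, within the rule's 0.8 kcal/mol; and the 4-(trifluoromethyl)phenyl member keeps the lower reaction energy from B3LYP-D3(BJ)/def2-SVP to B3LYP-D3(BJ)/def2-TZVP.

How often such an estimate holds was counted on some computed cases of the class; for further cases it may hold less often.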